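Start with the groups at the reacting atoms in this drawing: `C[C:5](C)=[O+:9][O-:3].CC(=O)C1([SH:8])CC1>>CC(=O)C1([S:8][C:5](C)(C)[O:9][OH:3])CC1`. As drawn, from left to right, this step is an addition of the S-H bond of a single thiol molecule across a carbonyl oxide, computed in the gas phase. What stands on the left? The carbonyl oxide `C[C:5](C)=[O+:9][O-:3]` has C5 carrying two methyl groups and a double bond to O9, and O9 is bonded to O3. The formal charges sit on that pair of oxygens: plus on O9, minus on O3. The thiol `CC(=O)C1([SH:8])CC1` has S8 on a ring carbon, and that ring carbon also bears an acetyl group. The ring of this molecule has three carbons. What stands on the right? You find one neutral molecule, `CC(=O)C1([S:8][C:5](C)(C)[O:9][OH:3])CC1`, built from both molecules of the left side. Which bonds are new there? C5-S8 forms, joining the sulfur of the thiol to the carbon of the carbonyl oxide, and O3-H8 forms at the oxygen end. Which bond is gone? S8-H8 breaks, and H8 passes from S8 to O3. C5-O9 drops to a single bond. You now count four groups on C5: two methyl groups, S8 and O9. S8 has two carbon neighbours, C5 and the ring carbon. O9 links C5 to O3, and O3 carries the former H8. By reaction energy is meant the difference between the separate, relaxed molecules of the two sides; the energies are electronic, in the gas phase; the geometries come from B3LYP-D3(BJ)/def2-SVP and stay the same at both levels. The reaction energy of this step is -43.5 kcal/mol at B3LYP-D3(BJ)/def2-SVP, -38.0 kcal/mol at B3LYP-D3(BJ)/def2-TZVP; that is a shift of +5.5 kcal/mol. Over 92 counted steps of this class, the median shift is +6.0 kcal/mol, with eight of ten between +5.2 kcal/mol and +7.4 kcal/mol; this step, one of those counted, lies inside that span. For a further step in this class, the class's rule gives that step's reaction energy at B3LYP-D3(BJ)/def2-TZVP as the one at B3LYP-D3(BJ)/def2-SVP plus 6.0 kcal/mol; 1.4 kcal/mol is the margin, as far as that span reaches from the median; such a margin covers the move from one level to the other and says nothing of the error left at the second. On this step: -43.5 kcal/mol plus 6.0 kcal/mol gives -37.5 kcal/mol; the calculation at B3LYP-D3(BJ)/def2-TZVP has -38.0 kcal/mol; the two values lie 0.5 kcal/mol apart, inside the margin; taken over unchanged, the value at B3LYP-D3(BJ)/def2-SVP would lie 5.5 kcal/mol from the one at B3LYP-D3(BJ)/def2-TZVP.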